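Start with the ring in which the bonds change. In the step `[CH:6]#[N+:1][NH-:3].Fc1cccc([C:4]#[CH:2])c1>>Fc1cccc(-[c:4]2[cH:6][n:1][nH:3][cH:2]2)c1`, the reacting atoms C6, N1, N3, C2 and C4 form a ring of five atoms at the saddle point. The step drawn here, read from left to right, is a 1,3-dipolar cycloaddition of a nitrile imine to an alkyne.

Read the drawing with me. On the left, C6 is triply bonded to N1, which carries the positive charge, while N3 carries the negative charge and one hydrogen. In the alkyne, C4 bears the fluorinated benzene ring and C2 bears a hydrogen. What has to happen? Two bonds form: C6-C4 and N3-C2. The five atoms end up in the ring of the product, with the fluorinated benzene ring on C4.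

Where do the structures come from? The saddle point and the minima on both sides were optimised at B3LYP-D3(BJ)/def2-SVP, and each other level you meet today is a single point on those geometries. Two questions are open. How high is the barrier at each level? And how far apart do the levels put it?

First, our convention: unless something else is named, barriers are counted from the separated molecules and given in electronic energy, in the gas phase, at B3LYP-D3(BJ)/def2-SVP. So how high is the saddle point at the level of the optimisation? Here the calculation finds a barrier of 6.9 kcal/mol at B3LYP-D3(BJ)/def2-SVP in the gas phase, in electronic energy, above the separated molecules. Next comes the single point with another basis set, which yields a barrier of 5.6 kcal/mol at B3LYP-D3(BJ)/6-31G(d)//B3LYP-D3(BJ)/def2-SVP in the gas phase, in electronic energy, above the separated molecules. Then comes the single point with another functional and another basis set, and it yields a barrier of 9.5 kcal/mol at ωB97M-V/def2-TZVP//B3LYP-D3(BJ)/def2-SVP in the gas phase, in electronic energy, above the separated molecules.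

Now look at the product side of the step. The optimisation level gives a -109.7 kcal/mol reaction energy at B3LYP-D3(BJ)/def2-SVP in the gas phase, in electronic energy, between the separate, relaxed molecules of the two sides. With the other basis set, you get a -110.3 kcal/mol reaction energy at B3LYP-D3(BJ)/6-31G(d)//B3LYP-D3(BJ)/def2-SVP in the gas phase, in electronic energy, between the separate, relaxed molecules of the two sides. The remaining single point carries a -110.9 kcal/mol reaction energy at ωB97M-V/def2-TZVP//B3LYP-D3(BJ)/def2-SVP in the gas phase, in electronic energy, between the separate, relaxed molecules of the two sides.

Back to the barrier: how far does each single point stand from the level of the optimisation? From B3LYP-D3(BJ)/def2-SVP to B3LYP-D3(BJ)/6-31G(d)//B3LYP-D3(BJ)/def2-SVP the barrier, counted from the separated molecules, falls by 1.3 kcal/mol; both barriers are in electronic energy in the gas phase. For the remaining single point, from B3LYP-D3(BJ)/def2-SVP to ωB97M-V/def2-TZVP//B3LYP-D3(BJ)/def2-SVP the barrier, counted from the separated molecules, rises by 2.6 kcal/mol; both barriers are in electronic energy in the gas phase.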